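Bonds to make and break, by label, in this reaction: `CC[C:1](C(=O)OC)=[N+:9]=[N-:4].N#CC[C:5]#[CH:6]>>CC[C@:1]1(C(=O)OC)[N:9]=[N:4][C:5](CC#N)=[CH:6]1`. The left-hand molecule is a diazo ester. Its C1 carries an ethyl group and a methyl ester and is double-bonded to N9, which bears a positive formal charge and is joined in turn to N4, the negatively charged end nitrogen. The partner is a small terminal alkyne: C6 carries one hydrogen, and C5 carries a methylene group that bears a cyano group. Two bonds form. C1-C6 joins the diazo carbon to the hydrogen-bearing alkyne carbon, and N4-C5 joins the end nitrogen to the alkyne carbon that holds the methylene. No bond breaks outright. C1-N9 drops to a single bond, and C6-C5 drops from a triple to a double bond. What is new in the product is a five-membered ring of C1, N9, N4, C5 and C6, with no formal charge left on N9 or N4. C1 is now a ring carbon with four different neighbours. We have computed 31 reactions of this reaction's class ourselves and counted them into a card (a summary in numbers, counted over reactions of one class); as drawn, each of them is a 1,3-dipolar cycloaddition of a diazo compound to an alkyne; these reactions all pair a diazo compound with a terminal alkyne; for each the path counted is the one that bonds the substituted carbon of the alkyne to the nitrogen end of the dipole. Electronic energies throughout, at ωB97M-V/def2-TZVP//B3LYP-D3(BJ)/def2-SVP in the gas phase; barriers are measured from the separated molecules. With 15.5 kcal/mol as their median, eight of ten of the card's barriers fall between 10.4 kcal/mol and 18.7 kcal/mol. With each member left out in turn, the median of the others misses its barrier by 2.5 kcal/mol on the mean and comes within two kcal/mol for 55% of them. For this reaction the estimate, the median of the other members, is 15.6 kcal/mol. This reaction's calculated barrier is 15.3 kcal/mol. Among the card's barriers this one lies inside the span that holds eight of ten. Estimate and calculation lie 0.3 kcal/mol apart, the estimate too high; on the mean the card errs by 2.5 kcal/mol, so this miss is the smaller. At the saddle point, C1-C6 measures 2.17 Å to 2.25 Å in eight of ten of the card's reactions, 2.23 Å by the card's estimate and 2.22 Å in the calculation; N4-C5 measures 2.26 Å to 2.41 Å in eight of ten of the card's reactions, 2.36 Å by the card's estimate and 2.28 Å in the calculation.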